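Which bonds have to be made and broken in `C1C[C:8](=[CH2:4])[C:2]1=[CH2:5].c1coc([C:6](c2ccco2)=[S:9])c1>>c1coc([C:6]2(c3ccco3)[CH2:5][C:2]3=[C:8](CC3)[CH2:4][S:9]2)c1`?

C5-C6 and C4-S9 are the two new bonds. C6-S9 drops to a single bond, C5-C2 drops to a single bond, C8-C4 drops to a single bond, and C2-C8 rises to a double bond. The step drawn here, read from left to right, is a hetero-Diels-Alder reaction of a diene with a thiocarbonyl compound.

Let us put names to the atoms, beginning on the left of the arrow. The diene is `C1C[C:8](=[CH2:4])[C:2]1=[CH2:5]`, a cyclobutane ring with a methylene group on each of two neighbouring ring carbons. C2 carries the methylene carbon C5, C8 carries the methylene carbon C4, and C2 and C8 are the two ring carbons joined to each other. The thiocarbonyl compound is `c1coc([C:6](c2ccco2)=[S:9])c1`. Its carbon C6 is double-bonded to the sulfur S9 and carries two furan rings, each attached through the furan carbon next to the ring oxygen.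

On the right of the arrow stands one molecule, `c1coc([C:6]2(c3ccco3)[CH2:5][C:2]3=[C:8](CC3)[CH2:4][S:9]2)c1`, a bicycle in which a six-membered ring containing sulfur is fused to a four-membered ring. The new ring runs through C6, C5, C2, C8, C4 and S9, in that order. C6 is now bonded to S9, to C5 and to both furan rings. S9 is bonded to C6 and C4. C4 and C5 are each methylene carbons, and the two rings share C2 and C8.

The geometries come from B3LYP-D3(BJ)/def2-SVP and stay the same at both levels; by reaction energy is meant the difference between the separate, relaxed molecules of the two sides; all energies are electronic energies in the gas phase. This step's reaction energy reads -28.3 kcal/mol at B3LYP-D3(BJ)/def2-SVP and -23.0 kcal/mol at B3LYP-D3(BJ)/def2-TZVP; the shift is +5.3 kcal/mol. In this class, with 160 steps counted, shifts run from +4.4 kcal/mol to +6.3 kcal/mol in eight cases of ten, with a median of +5.4 kcal/mol; this step is among those counted and lies inside that span. For a further step of this class, the estimate of the reaction energy at B3LYP-D3(BJ)/def2-TZVP is the value at B3LYP-D3(BJ)/def2-SVP plus 5.4 kcal/mol, usually to within 1.0 kcal/mol, that span's farthest reach from its median; the margin tells how well the one level can stand in for the other in this class, not how accurate either is. Worked on this step, -28.3 kcal/mol plus 5.4 kcal/mol makes -22.9 kcal/mol; the calculation at B3LYP-D3(BJ)/def2-TZVP has -23.0 kcal/mol; the two values lie 0.1 kcal/mol apart, inside the margin; if the 5.4 kcal/mol is left out, the gap comes to 5.3 kcal/mol.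

How often such an estimate holds was counted on some computed cases of the class; for further cases it may hold less often.

With the geometries unchanged, a better level, ωB97M-V/def2-TZVP, gives this step a reaction energy of -36.3 kcal/mol.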